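`C=CC[N+:7](=[CH2:4])[O-:1].C1CC1[C:8]#[CH:5]`

Which bonds are made and which are broken at C4, C5, O1 and C8 in `C=CC[N+:7](=[CH2:4])[O-:1].C1CC1[C:8]#[CH:5]>>C=CC[N:7]1[CH2:4][CH:5]=[C:8](C2CC2)[O:1]1`, and what else changes at those atoms?

The step drawn here, read from left to right, is a 1,3-dipolar cycloaddition of a nitrone to an alkyne.

Two bonds form, C4-C5 and O1-C8, and none is drawn as broken. The nitrone `C=CC[N+:7](=[CH2:4])[O-:1]` supplies C4, a methylene carbon joined by a double bond to N7, and O1, which is bonded to N7 and bears the formal negative charge. The formal positive charge stands on N7, which also carries an allyl group. The alkyne `[CH:5]#[C:8]C1CC1` supplies its two triply bonded carbons: C5, which carries one hydrogen, and C8, which carries a cyclopropyl group. C4-N7 drops to a single bond. C5-C8, a triple bond in the alkyne, is a double bond in the product `C=CC[N:7]1[CH2:4][CH:5]=[C:8](C2CC2)[O:1]1`, where N7 and O1 have no formal charge. The five-membered ring of that product runs N7, C4, C5, C8, O1.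

Barriers are heights above the separated molecules; no structure was relaxed in a solvent model: each such model acts on the gas-phase geometries as they are; one level serves throughout, B3LYP-D3(BJ)/def2-SVP, and the energies are electronic.

This step has a barrier of 7.8 kcal/mol in the gas phase and one of 11.1 kcal/mol in a conductor-like polarizable continuum model of acetonitrile: a change of +3.3 kcal/mol.

Taking the 473 counted steps of the class together, the shifts centre on a median of +3.8 kcal/mol, with eight of ten inside +2.3 kcal/mol to +5.1 kcal/mol; this step belongs to those counted and lies within that span.

Where a further step of this class comes in, its barrier in the gas phase plus 3.8 kcal/mol stands for the one in the conductor-like model of acetonitrile, the margin being 1.5 kcal/mol (so far does the span reach from its median); the margin takes up the spread of the shift: how near a continuum model comes to a real solvent is another matter.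

On the present step 7.8 kcal/mol plus 3.8 kcal/mol comes out at 11.6 kcal/mol, beside 11.1 kcal/mol computed in the conductor-like model of acetonitrile, a distance of 0.5 kcal/mol, inside the margin; the barrier in the gas phase, left as it is, lies 3.3 kcal/mol from the value computed in the conductor-like model of acetonitrile.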